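Which bonds have to be made and broken here? Read them off the reaction as drawn, `COc1ccccc1[C:9](/[CH:7]=[CH:5]\[CH:6]=[CH2:4])=[O:1]>>COc1ccccc1[C:9]1=[CH:7][CH:5]=[CH:6][CH2:4][O:1]1`. As drawn, from left to right, this step is a 6 pi electrocyclic ring closure.

Let me take you along the chain, which runs O1, C9, C7, C5, C6, C4. O1 is the carbonyl oxygen, C9 the carbonyl carbon, and C4 the terminal methylene carbon. C4-O1 is the one new bond, and you can see that it joins the two ends of this chain. Does any bond break outright? None does: every other change is a change of order. C9-O1 drops to a single bond. C7-C9 rises to a double bond. C5-C7 drops to a single bond. C5-C6 rises to a double bond. C4-C6 drops to a single bond.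

What sits at the reacting atoms? In the reactant, C9 carries a phenyl ring as well as O1 and C7, and that ring has a methoxy group on the carbon next to its point of attachment. C7, C5 and C6 each carry one hydrogen, and C4 carries two. Across the C5-C7 double bond, C9 and C6 stand cis, as the structure is drawn. Neither the phenyl ring nor the methoxy group has a bond on the list of changes.

And what is new in the product? It holds a six-membered pyran ring with one oxygen. C4 is now a methylene carbon bonded to O1, and C9 bears O1, the phenyl ring and its double bond to C7.

Gas phase, electronic energies, barriers from the reactant at its lowest located minimum; the geometries come from B3LYP-D3(BJ)/def2-SVP. This step's barrier reads 23.8 kcal/mol at M06-2X/def2-TZVP and 22.9 kcal/mol at ωB97M-V/def2-TZVP, a move by -0.9 kcal/mol. That move has a median of -0.4 kcal/mol in its class (171 steps computed alike) and runs from -1.0 kcal/mol to +0.2 kcal/mol in eight of ten: this step lies inside that span. Between M06-2X/def2-TZVP and ωB97M-V/def2-TZVP the class's median move is small, -0.4 kcal/mol: on a next step of this class computed alike it is the allowance that counts: 0.6 kcal/mol around the barrier at M06-2X/def2-TZVP with the median added, as in eight of ten or more of these steps. This step's own sum, 23.4 kcal/mol, misses its barrier at ωB97M-V/def2-TZVP by 0.5 kcal/mol: within the allowance.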